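At the reactant end of the path, before any bond has started to change, there is one molecule and no partner: `F[C@@H:7]1[CH2:1][C:2](c2ccccc2)=[N:6]1`. What is it? It is a four-membered ring of three carbons and one nitrogen. Going round the ring, the atoms are C1, C2, N6 and C7. C2 and N6 share a double bond, and the other three ring bonds are single.

What does each ring atom carry? C1 is a methylene group with its two hydrogens. C2 bears the phenyl group. N6 carries nothing beyond its two ring neighbours. C7 bears the fluorine atom and one hydrogen, and it is the one stereocentre of the molecule.

Where does the path lead? The whole change, drawn with its labels, is `F[C@@H:7]1[CH2:1][C:2](c2ccccc2)=[N:6]1>>F/[CH:7]=[N:6]\[C:2](c1ccccc1)=[CH2:1]`. The step drawn here, read from left to right, is a four-electron ring opening of a 1-azetine. The product, `[CH2:1]=[C:2](/[N:6]=[CH:7]\F)c1ccccc1`, holds the same atoms as the reactant, and the four-membered ring is gone. Its atoms now stand in an open chain that runs from C7 through N6 and C2 to C1.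

Which bonds change? One bond breaks and none forms. C1-C7 breaks. That cut leaves C1 and C7 at the two ends of the chain. C1-C2 rises to a double bond. N6-C7 rises to a double bond. C2-N6 drops to a single bond. The double bond of the reactant between C2 and N6 has thus given way to two double bonds, one on either side of that pair of atoms.

What sits on the atoms of the breaking bond and beside them? The fluorine atom stands directly on C7, at one end of C1-C7. The other end, C1, carries only its hydrogens, and the phenyl group stands on its neighbour C2. Nitrogen is the ring neighbour of C7.

What has become of these groups in the product? C1 is a terminal methylene group, doubly bonded to C2. C2 still bears the phenyl group, whose ring stays as drawn throughout. C7 still bears the fluorine atom and its hydrogen, now as a doubly bonded carbon, and the stereocentre of the reactant is gone.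

Counted from the minimum at the reactant end of the path, the energies are electronic, at B3LYP-D3(BJ)/def2-SVP in the gas phase; how far a bond has come is measured by the share made of its change in Wiberg bond order from end to end of the path. 41.0 kcal/mol is the barrier, -5.7 kcal/mol the reaction energy. At the saddle point C1-C7 measures 2.13 Å (bond order 0.52).

At the saddle point the breaking bond has come 49% of its way; its class, 284 steps computed alike, has a median of 46%, with eight of ten from 44% to 50%: this step lies at the upper edge of that span, within a point of its end. These steps split at their median reaction energy, -6.2 kcal/mol: the more downhill half has its saddle points at a median of 45%, the other half at 47%: in this class the bonds have come less far at the saddle points of the more downhill steps; this step is of the less downhill half. Its class beside two others computed alike, in the order of their median reaction energies; each gives that median and the median of how far the bonds have come at the saddle points: 405 steps of the kind a 1,3-dipolar cycloaddition of a sulfine (a thiocarbonyl oxide) to an alkyne: -57.5 kcal/mol, 30%; 614 steps of the kind a hetero-Diels-Alder reaction of a diene with a heterodienophile: -15.4 kcal/mol, 43%; this step's own class, 284 steps: -6.2 kcal/mol, 46%. A next step of this step's class has 4 points to allow for around the class's median: eight of ten or more of its steps keep within that; less far the more downhill that next step is. At the more reliable ωB97M-V/def2-TZVP the median reaction energy for the 1,3-dipolar cycloaddition of a sulfine to an alkyne would be about -50 kcal/mol in place of -57.5 kcal/mol.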